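`C=[CH:4][CH:7](C)[C:6](C)=[O:1].[OH2:8]`

On the carbonyl carbon C6 of the ketone in `C=[CH:4][CH:7](C)[C:6](C)=[O:1].[OH2:8]>>C=[CH:4][C:6](C)([OH:1])[CH:7](C)[OH:8]` sit a methyl group and C7; C7 in turn bears a hydrogen, a methyl group and a vinyl group, whose inner carbon is C4. The bonds that change in this step: a carbon-carbon bond forms, a carbon-oxygen bond forms, a hydrogen-oxygen bond forms, a carbon-carbon bond breaks, a hydrogen-oxygen bond breaks and a carbon-oxygen double bond becomes a single bond; the members of its class, steps that start from two molecules, drawn from a public data set and recomputed here, share this pattern. Of a structure only the changing bonds, and which of them have an atom in common, decide on membership; 10 non-hydrogen atoms is the largest member's size. The ketone `C=[CH:4][CH:7](C)[C:6](C)=[O:1]` brings four of the reacting atoms: O1, doubly bonded to C6, then C6 itself, C7 and C4. Water `[OH2:8]` brings the other two, O8 and H8. C7-C4 breaks and C6-C4 forms, which hands the vinyl group from C7 to the carbonyl carbon next door. The water molecule is split across the old carbonyl group and its neighbour: O8-H8 breaks, C7-O8 forms and O1-H8 forms. C6-O1 drops to a single bond. At the saddle point the reacting atoms form a ring of six atoms, running through C4, C6, O1, H8, O8 and C7. The product `C=[CH:4][C:6](C)([OH:1])[CH:7](C)[OH:8]` is a diol: C6 now bears a hydroxyl group, the vinyl group, a methyl group and C7, while C7 bears a hydroxyl group, a hydrogen and a methyl group. Geometries from B3LYP-D3(BJ)/def2-SVP; on them electronic energies in the gas phase, barriers from the separated molecules. This step's barrier is 66.1 kcal/mol at M06-2X/def2-TZVP and 66.0 kcal/mol at ωB97M-V/def2-TZVP: it moves by -0.1 kcal/mol. Of its class 33 steps are computed alike: for them that move has a median of -0.2 kcal/mol, and eight of ten lie between -0.8 kcal/mol and +0.6 kcal/mol: this step lies inside that span. A small median move, -0.2 kcal/mol: the allowance is what to mind; the barrier at ωB97M-V/def2-TZVP of a next step computed alike is estimated by its barrier at M06-2X/def2-TZVP with the class's median added, give or take 0.8 kcal/mol: in the class itself that held for eight of ten or more of the steps. If nothing is added, this step's barrier at M06-2X/def2-TZVP is 0.1 kcal/mol off the one at ωB97M-V/def2-TZVP; the class's median added gives a sum of 65.9 kcal/mol, 0.1 kcal/mol away: within the allowance. This step is itself among the 33 steps counted.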